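A: In `CC(=O)c1ccc([C:6](=O)[O:9]/[CH:5]=[CH:4]\[C:7](C)=[O:8])cc1` the ester carbon C6 carries a 4-acetylphenyl group and is bonded to O9, the oxygen on C5. C5 is double-bonded to C4, and C4 is joined to C7, which carries a methyl group and the ketone oxygen O8.

B: And the second member?

A: `C[C:7](=[O:8])/[CH:4]=[CH:5]\[O:9][C:6](=O)C1OCCO1` carries that chain too, with a 1,3-dioxolan-2-yl group on C6. The one change sits directly on C6, the atom that gains O8 and loses O9.

B: What happens to such a molecule?

A: The 4-acetylphenyl member goes to its isomer as drawn in `CC(=O)c1ccc([C:6](=O)[O:9]/[CH:5]=[CH:4]\[C:7](C)=[O:8])cc1>>CC(=O)c1ccc([C:6](=O)[O:8]/[C:7](C)=[CH:4]\[CH:5]=[O:9])cc1`. O8-C6 forms and O9-C6 breaks, so the acyl group moves from O9 to O8. O8-C7 and C4-C5 drop to single bonds, and C5-O9 and C4-C7 rise to double bonds.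

B: What would one expect from the group on C6?

A: The forecaster reasoned that the two ring oxygens of the 1,3-dioxolan-2-yl group would draw electron density from C6 and make it more electrophilic. The forecaster thought that this member would have no conjugation to lose at C6. It argued that the ester carbonyl of the 4-acetylphenyl member would give up part of its conjugation with the ring as C6 went tetrahedral. The forecaster expected the para acetyl group to offset some of this. The forecaster concluded that the 1,3-dioxolan-2-yl member would have the lower barrier and that the gap would stay small. What follows is electronic energy at ωB97M-V/def2-TZVP on geometries from B3LYP-D3(BJ)/def2-SVP in the gas phase wherever nothing else is named, with each barrier counted from the reactant at its lowest located minimum. On the order of the two members, the blind forecast that the 1,3-dioxolan-2-yl member would have the lower barrier holds: the barrier in electronic energy above the reactant at its lowest located minimum at ωB97M-V/def2-TZVP//B3LYP-D3(BJ)/def2-SVP in the gas phase for the 4-acetylphenyl member, 20.0 kcal/mol, is higher than that for the 1,3-dioxolan-2-yl member, 16.8 kcal/mol. The blind forecast of 2.5 kcal/mol for the gap by which the 1,3-dioxolan-2-yl member would lie below the other, both barriers taken in electronic energy above the reactant at its lowest located minimum at ωB97M-V/def2-TZVP//B3LYP-D3(BJ)/def2-SVP in the gas phase, came out 0.7 kcal/mol too small, which counts as a hit.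

B: From one member to the other, then?

A: In the calculation, the barrier in electronic energy above the reactant at its lowest located minimum at ωB97M-V/def2-TZVP//B3LYP-D3(BJ)/def2-SVP in the gas phase of the 1,3-dioxolan-2-yl member lies 3.2 kcal/mol below that of the 4-acetylphenyl member.

B: What does the incoming bond look like at each transition state?

A: Charges are IAO charges and bond orders are Wiberg bond orders in the IAO basis, at B3LYP-D3(BJ)/def2-SVP. For the forming bond, O8-C6 at the transition state of the 4-acetylphenyl member, 1.75 Å, is longer than that bond at the transition state of the 1,3-dioxolan-2-yl member, 1.71 Å.

B: And O9-C6 beside it?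

A: Within the 4-acetylphenyl member, O8-C6 at the transition state of the 4-acetylphenyl member, 1.75 Å, and O9-C6, 1.74 Å, are about the same. Within the 1,3-dioxolan-2-yl member, O8-C6 at the transition state of the 1,3-dioxolan-2-yl member, 1.71 Å, and O9-C6, 1.71 Å, are about the same, and O9-C6 and O8-C6 are about equally far along at the transition state of the 1,3-dioxolan-2-yl member. The transition state is central in both members.

B: What about the charges on the reacting atoms?

A: At the migrating carbon, the charge on C6 at the transition state of the 4-acetylphenyl member, 0.53 e, is more positive than that at the transition state of the 1,3-dioxolan-2-yl member, 0.50 e. On the two oxygens, the two members are about the same in the charge on O8 and the charge on O9, all at the transition state.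

B: Where does the step end?

A: The reaction energy in electronic energy between the separate, relaxed molecules of the two sides at ωB97M-V/def2-TZVP//B3LYP-D3(BJ)/def2-SVP in the gas phase for the 4-acetylphenyl member, 5.4 kcal/mol, and that for the 1,3-dioxolan-2-yl member, 4.7 kcal/mol, are about the same.

B: And the barriers from the geometry calculation itself?

A: The barrier in electronic energy above the reactant at its lowest located minimum at B3LYP-D3(BJ)/def2-SVP in the gas phase for the 4-acetylphenyl member, 18.9 kcal/mol, is higher than that for the 1,3-dioxolan-2-yl member, 16.0 kcal/mol.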